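`N#C[C:1]1=[C:9]([N+](=O)[O-])[C@H:7]2O[C@@H:2]1[CH:3]=[CH:5]2`

In the bicyclic reactant the cyano group sits on C1 and the nitro group on C9, the two carbons of one ring double bond. C2 stands next to C1, C7 stands next to C9, and an oxygen atom bridges C2 and C7. The second double bond, between C3 and C5, bears a hydrogen on each carbon and joins the bridgeheads C2 and C7. The step as drawn is `N#C[C:1]1=[C:9]([N+](=O)[O-])[C@H:7]2O[C@@H:2]1[CH:3]=[CH:5]2>>N#C[c:1]1[c:9]([N+](=O)[O-])[cH:7]o[cH:2]1.[CH:5]#[CH:3]`. As drawn, from left to right, this step is a retro-Diels-Alder loss of an alkyne from a 7-oxanorbornadiene to a furan. C7-C5 and C2-C3 break; C3 and C5 leave as the alkyne `C#C`, while C1, C2, C7, C9 and the oxygen remain as the furan `N#Cc1cocc1[N+](=O)[O-]`.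

How high is the saddle point of this step? What number stands for it when the kind of energy changes, and what number when the starting point of the count changes?

Energies are given in electronic energy at ωB97M-V/def2-TZVP//B3LYP-D3(BJ)/def2-SVP in the gas phase, unless something else is named, and a barrier is counted from the reactant at its lowest located minimum. On this convention the step has a barrier of 41.4 kcal/mol at ωB97M-V/def2-TZVP//B3LYP-D3(BJ)/def2-SVP in the gas phase, in electronic energy, above the reactant at its lowest located minimum. Zero-point energy comes in next, with a barrier of 38.1 kcal/mol at ωB97M-V/def2-TZVP//B3LYP-D3(BJ)/def2-SVP in the gas phase, in electronic energy with zero-point energy, above the reactant at its lowest located minimum. Going from electronic energy to electronic energy with zero-point energy at B3LYP-D3(BJ)/def2-SVP in the gas phase lowers the barrier, counted from the reactant at its lowest located minimum, by 3.3 kcal/mol. Enthalpy is the next kind, and here the calculation places a barrier of 38.7 kcal/mol at ωB97M-V/def2-TZVP//B3LYP-D3(BJ)/def2-SVP in the gas phase, in enthalpy, above the reactant at its lowest located minimum. Going from electronic energy to enthalpy at B3LYP-D3(BJ)/def2-SVP in the gas phase lowers the barrier, counted from the reactant at its lowest located minimum, by 2.7 kcal/mol. Free energy comes after that, with a barrier of 37.6 kcal/mol at ωB97M-V/def2-TZVP//B3LYP-D3(BJ)/def2-SVP in the gas phase, in free energy (harmonic, 1 atm), above the reactant at its lowest located minimum. Going from electronic energy to free energy (harmonic, 1 atm) at B3LYP-D3(BJ)/def2-SVP in the gas phase lowers the barrier, counted from the reactant at its lowest located minimum, by 3.8 kcal/mol.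

The treatment of the soft vibrations is the next choice. The treatment after Grimme gives each vibration an entropy between that of a harmonic oscillator and that of a free rotor, closer to the rotor the softer the vibration, and it keeps zero-point energy and enthalpy harmonic. With this treatment the step has a barrier of 37.6 kcal/mol at ωB97M-V/def2-TZVP//B3LYP-D3(BJ)/def2-SVP in the gas phase, in free energy (low modes after Grimme, 1 atm), above the reactant at its lowest located minimum. The other standard state comes next, and the harmonic treatment there gives a barrier of 37.6 kcal/mol at ωB97M-V/def2-TZVP//B3LYP-D3(BJ)/def2-SVP in the gas phase, in free energy (harmonic, 1 M), above the reactant at its lowest located minimum. The same standard state with the low modes after Grimme gives a barrier of 37.6 kcal/mol at ωB97M-V/def2-TZVP//B3LYP-D3(BJ)/def2-SVP in the gas phase, in free energy (low modes after Grimme, 1 M), above the reactant at its lowest located minimum.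

From where is the barrier counted? The reactant is one molecule, and the minimum at the reactant end of the path is a starting point of its own, from which the calculation has a barrier of 41.4 kcal/mol at ωB97M-V/def2-TZVP//B3LYP-D3(BJ)/def2-SVP in the gas phase, in electronic energy, above the minimum at the reactant end of the path.

The step leads to the furan and the alkyne. It has a reaction energy of 13.9 kcal/mol at ωB97M-V/def2-TZVP//B3LYP-D3(BJ)/def2-SVP in the gas phase, in electronic energy, between the minima at the two ends of the path. The calculation also gives a reaction energy of 11.7 kcal/mol at B3LYP-D3(BJ)/def2-SVP in the gas phase, in electronic energy, between the minima at the two ends of the path.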